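How much of the new bond exists at the top of the climb? I start from the drawing: `CC(C)(C)c1c[c:7]([N:5]=[N+:4]=[N-:9])[n:3]cn1>>CC(C)(C)c1c[c:7]2[n:5][n:4][n:9][n:3]2cn1`. The step drawn here, read from left to right, is an azide-tetrazole ring closure. I read the chain off the labels. C7 carries N5, N5 carries N4, and N4 carries the terminal N9. C7 is also bonded to the ring nitrogen N3. So the end of the chain has to reach N3, and one bond forms: N3-N9. The drawing shows no bond breaking. The product has a five-membered ring fused to the six-membered ring. The tert-butyl group stands two ring atoms away from C7, and I set it aside.

That leaves two questions. How close do N3 and N9 get at the transition state? And what happens inside the chain, at C7-N5 and N4-N9?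

I take the distance now. The calculation places an N3-N9 distance of 1.96 Å at the transition state, against an N3-N9 distance of 1.36 Å at the product end of the path. This structure has a single imaginary frequency of 270i cm-1.

Next I want the bonds themselves. By bond order is meant the Wiberg bond order in the IAO basis, by charge the IAO charge, at B3LYP-D3(BJ)/def2-SVP. The optimised structure carries a bond order of 0.46 for N3-N9 at the transition state, a bond order of 1.22 for C7-N5 and a bond order of 2.10 for N4-N9. N3-N9 stands at 39% of its change in bond order. That answers my opening question. The saddle point is early. The path runs in one stage.

Does either end of the new bond change its charge on the way up? I find a charge of -0.35 e on N3 at the reactant end of the path and a charge of -0.21 e on N3 at the transition state. For the other end, I note a charge of -0.11 e on N9 at the reactant end of the path and a charge of -0.06 e on N9 at the transition state.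

Now the height of the climb. What follows is free energy (low modes after Grimme, 1 atm) at ωB97M-V/def2-TZVP on geometries from B3LYP-D3(BJ)/def2-SVP in the gas phase wherever nothing else is named, with each barrier counted from the reactant at its lowest located minimum. The calculation puts the step at a barrier in free energy (low modes after Grimme, 1 atm) above the reactant at its lowest located minimum at ωB97M-V/def2-TZVP//B3LYP-D3(BJ)/def2-SVP in the gas phase that comes to 20.7 kcal/mol. Where does the step end? It closes with a 0.7 kcal/mol reaction energy in free energy (low modes after Grimme, 1 atm) between the separate, relaxed molecules of the two sides at ωB97M-V/def2-TZVP//B3LYP-D3(BJ)/def2-SVP in the gas phase.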